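`Fc1c(F)c(F)c([C@@H:6]([F:3])[CH2:4][SiH3:5])c(F)c1F>>Fc1c(F)c(F)c([CH:6]=[CH2:4])c(F)c1F.[F:3][SiH3:5]`

`c1ccc([C@H:6]([F:3])[CH2:4][SiH3:5])nc1>>[F:3][SiH3:5].c1ccc([CH:6]=[CH2:4])nc1`

Taken from left to right as drawn, the one reaction is a four-centre beta-elimination of a 2-substituted ethylsilane and so is the other.

The single change between the two structures is the ring group on C6: a pentafluorophenyl group in the pentafluorophenyl member, a 2-pyridyl group in the 2-pyridyl member. The pentafluorophenyl ring consists of six carbon atoms: five bear a fluorine atom and the sixth carries the side chain. The 2-pyridyl ring consists of five carbon atoms and one nitrogen atom, and this nitrogen atom is bonded directly to the ring carbon that carries the side chain.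

On the left-hand side of each reaction stands one molecule with a two-carbon side chain. C6 bears the ring group, F3 and one hydrogen and is a stereocentre, while C4 is a methylene carbon bonded to C6 and to the silyl silicon Si5. On the right-hand side stand two separate molecules, an alkene and fluorosilane. In both reactions the Si5-F3 bond forms and C4-C6 rises to a double bond, while Si5-C4 and C6-F3 break. On each side the ring group sits directly on C6, one of the atoms whose bonds change. The ring nitrogen of the 2-pyridyl member stands further off, two bonds from C6.

Structures are not part of the comparison: reactants and products are those of B3LYP-D3(BJ)/def2-SVP, and so are the harmonic frequencies; lower means more negative or less positive, and a lower member is named only where the two differ by more than 1.0 kcal/mol; the reaction energies compared come from the single level B3LYP-D3(BJ)/def2-SVP, for the gas phase; either member's reaction energy is a difference between the separate, relaxed molecules of the two sides: right-hand side less left-hand side; each free energy is that of ideal gases at 1 atm and 298.15 K; two product molecules have more free motion than the one reactant had, and only the free energy counts that gain of entropy.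

For the reaction energy in electronic energy the calculation returns -10.6 kcal/mol for the pentafluorophenyl member and -7.3 kcal/mol for the 2-pyridyl member: the pentafluorophenyl member is lower in reaction energy by 3.3 kcal/mol.

In free energy the pentafluorophenyl member shows a reaction energy of -23.5 kcal/mol, the 2-pyridyl member one of -20.8 kcal/mol, so that the pentafluorophenyl member lies 2.7 kcal/mol lower.

The 2-pyridyl member's reaction energy less the pentafluorophenyl member's equals the energy of an exchange on paper, in which the 2-pyridyl member's reaction runs forwards and the pentafluorophenyl member's backwards.

The shifts from electronic energy to free energy are -12.9 kcal/mol (the pentafluorophenyl member) and -13.5 kcal/mol (the 2-pyridyl member); the difference was +3.3 kcal/mol and becomes +2.7 kcal/mol: a change of 0.6 kcal/mol.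

The count for this class covers 104 pairs built from 88 reactions: a reaction energy shifts by 13.4 kcal/mol in the median, a difference by 0.4 kcal/mol (sizes only); eight in ten differences change by 0.7 kcal/mol at most; a lower member can be named in electronic energy in 73 pairs: in free energy the same member is lower in 70, the other in none, and the call is too close in 3; this pair is part of that count.

If the pair is a new one of this class, the difference in electronic energy serves as the estimate in free energy, to within 0.7 kcal/mol eight times out of ten; in 70 of the 73 ranked pairs the lower member stays the same; one reaction energy alone shifts by 13.4 kcal/mol in the median, at least double the 0.4 kcal/mol of a difference; whether the harmonic treatment is right in itself, these counts do not say.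

For this pair the rule is off by 0.6 kcal/mol, a miss within the 0.7 kcal/mol that covers eight pairs in ten; in electronic energy as in free energy, the lower reaction energy belongs to the pentafluorophenyl member.

How often such an estimate holds was counted on some computed cases of the class; for further cases it may hold less often.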